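The reaction `CCC/[CH:6]=[N+:9]1/CCC(=O)[N-:7]1.C[N:1]=[CH2:2]>>CCC[C@H:6]1[N:9]2CCC(=O)[N:7]2[N:1](C)[CH2:2]1` requires two new bonds, C6-C2 and N7-N1. As drawn, no bond is lost outright: C6-N9 drops to a single bond, and C2-N1 drops to a single bond. Read from the structures, C6 carries the propyl group and one hydrogen, N9 and N7 are neighbours in a ring, N9 bears the formal positive charge and N7 the formal negative charge. A carbonyl carbon stands on N7. The partner contributes a methyl group on N1 and a methylene end at C2. Both formal charges are gone in the product, and C6 is a stereocentre there. The product as drawn holds two five-membered rings that share a nitrogen-nitrogen bond.

As drawn, from left to right, this step is a 1,3-dipolar cycloaddition of an azomethine imine to an imine. This way round is one of two ways in which these two partners could add; calculation alone does not settle which way such partners take in an experiment.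

The discussion concerns one saddle point, of endo shape. How high does it stand? From which zero is that height counted, and what becomes of the figure as the kind of energy changes?

Throughout, energies are given in electronic energy at ωB97M-V/def2-TZVP//B3LYP-D3(BJ)/def2-SVP in the gas phase and a barrier is counted from the separated molecules, unless something else is named. On that convention the calculation assigns the step a barrier of 24.1 kcal/mol at ωB97M-V/def2-TZVP//B3LYP-D3(BJ)/def2-SVP in the gas phase, in electronic energy, above the separated molecules. This is the first rung of a ladder of kinds of energy. Zero-point energy is the vibrational energy that a molecule retains even at absolute zero. Once that term is included, the step carries a barrier of 25.7 kcal/mol at ωB97M-V/def2-TZVP//B3LYP-D3(BJ)/def2-SVP in the gas phase, in electronic energy with zero-point energy, above the separated molecules. The next rung holds a barrier of 24.8 kcal/mol at ωB97M-V/def2-TZVP//B3LYP-D3(BJ)/def2-SVP in the gas phase, in enthalpy, above the separated molecules. The free energies open with a barrier of 38.8 kcal/mol at ωB97M-V/def2-TZVP//B3LYP-D3(BJ)/def2-SVP in the gas phase, in free energy (harmonic, 1 atm), above the separated molecules. The treatment of the low modes brings a barrier of 39.0 kcal/mol at ωB97M-V/def2-TZVP//B3LYP-D3(BJ)/def2-SVP in the gas phase, in free energy (low modes after Grimme, 1 atm), above the separated molecules. The change of standard state then brings a barrier of 37.1 kcal/mol at ωB97M-V/def2-TZVP//B3LYP-D3(BJ)/def2-SVP in the gas phase, in free energy (low modes after Grimme, 1 M), above the separated molecules. Its harmonic counterpart is a barrier of 36.9 kcal/mol at ωB97M-V/def2-TZVP//B3LYP-D3(BJ)/def2-SVP in the gas phase, in free energy (harmonic, 1 M), above the separated molecules.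

Each of these figures starts from the two molecules apart. A second zero is available, the complex that the two partners form. From that complex, the calculation reports a barrier of 29.7 kcal/mol at ωB97M-V/def2-TZVP//B3LYP-D3(BJ)/def2-SVP in the gas phase, in electronic energy, above the complex of the two partners. Its companion among the free energies is a barrier of 32.8 kcal/mol at ωB97M-V/def2-TZVP//B3LYP-D3(BJ)/def2-SVP in the gas phase, in free energy (low modes after Grimme, 1 M), above the complex of the two partners.

How far apart do the two zeros lie in the geometry calculation? Counted from the complex of the two partners the barrier in electronic energy at B3LYP-D3(BJ)/def2-SVP in the gas phase is 8.1 kcal/mol higher than counted from the separated molecules. The depth of the complex is no sharp number here: in a double-zeta basis close partners borrow each other's basis functions, and that lowers both the complex and the transition state by a few kcal/mol against the separated molecules.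

What remains is where the path ends. The step has a reaction energy of -5.3 kcal/mol at ωB97M-V/def2-TZVP//B3LYP-D3(BJ)/def2-SVP in the gas phase, in electronic energy, between the minima at the two ends of the path. The same path shows a reaction energy of -1.9 kcal/mol at B3LYP-D3(BJ)/def2-SVP in the gas phase, in electronic energy, between the minima at the two ends of the path.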